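Look first at what sits on the atoms that will react. In `CC(=O)[C:6]#[N+:9][O-:5]` the acetyl group sits on C6, and C6 is joined to N9, which carries O5. In `[CH:4]#[C:3]Cc1ccc(OC)cc1` the alkyne ends in C4, a terminal carbon that bears a hydrogen, while C3 carries a methylene that leads to the methoxyphenyl ring. What do you get when these two meet? Here is the reaction as drawn: `CC(=O)[C:6]#[N+:9][O-:5].COc1ccc(C[C:3]#[CH:4])cc1>>COc1ccc(C[c:3]2[c:6](C(C)=O)[n:9][o:5][cH:4]2)cc1`. As drawn, from left to right, this step is a 1,3-dipolar cycloaddition of a nitrile oxide to an alkyne. Two bonds form, C6-C3 and O5-C4, and the product carries a new five-membered ring.

What should you expect from the structures alone? The forecaster reasoned that the acetyl group should make the dipole more electrophilic and speed the addition. The forecaster thought that both partners would have to bend from their linear shapes, and that this bending would be the price of the climb. The forecaster reasoned that two pi bonds would become two sigma bonds and an aromatic ring, and it expected the step to release energy strongly.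

How high is the climb, then? One convention comes ahead of any energy: what follows is electronic energy at ωB97M-V/def2-TZVP on geometries from B3LYP-D3(BJ)/def2-SVP in the gas phase wherever nothing else is named, with each barrier counted from the separated molecules. For the saddle point the calculation finds an 11.0 kcal/mol barrier in electronic energy above the separated molecules at ωB97M-V/def2-TZVP//B3LYP-D3(BJ)/def2-SVP in the gas phase. The blind forecast of 12.5 kcal/mol for the barrier in electronic energy above the separated molecules at ωB97M-V/def2-TZVP//B3LYP-D3(BJ)/def2-SVP in the gas phase came out 1.5 kcal/mol too high, which counts as a hit.

But counted from where? The two partners can settle into a complex, a minimum at the reactant end of the path, and that minimum is a starting point of its own. That zero gives the step a 19.8 kcal/mol barrier in electronic energy above the complex of the two partners at ωB97M-V/def2-TZVP//B3LYP-D3(BJ)/def2-SVP in the gas phase. Counted from the complex of the two partners the barrier in electronic energy at B3LYP-D3(BJ)/def2-SVP in the gas phase is 11.0 kcal/mol higher than counted from the separated molecules. Keep basis-set superposition in mind: with a double-zeta basis, partners that sit close use each other's basis functions, so the complex and the saddle point both come out a few kcal/mol too low relative to the separated molecules.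

Now keep the geometries and change the method and the basis. On the geometries optimised at B3LYP-D3(BJ)/def2-SVP, the saddle point's and those of the minima on both sides, the barrier in electronic energy above the separated molecules in the gas phase comes to 6.6 kcal/mol at B3LYP-D3(BJ)/def2-SVP, 4.2 kcal/mol at B3LYP-D3(BJ)/6-31G(d), 9.5 kcal/mol at B3LYP-D3(BJ)/def2-TZVP and 11.0 kcal/mol at ωB97M-V/def2-TZVP. What does a change of basis alone do to the count? Going from B3LYP-D3(BJ)/def2-SVP to B3LYP-D3(BJ)/6-31G(d)//B3LYP-D3(BJ)/def2-SVP, in electronic energy in the gas phase, lowers the barrier, counted from the separated molecules, by 2.4 kcal/mol. Going from B3LYP-D3(BJ)/def2-SVP to B3LYP-D3(BJ)/def2-TZVP//B3LYP-D3(BJ)/def2-SVP, in electronic energy in the gas phase, raises the barrier, counted from the separated molecules, by 2.9 kcal/mol.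

Where does the step lead? The path ends with a reaction energy in electronic energy between the minima at the two ends of the path at ωB97M-V/def2-TZVP//B3LYP-D3(BJ)/def2-SVP in the gas phase that comes to -79.2 kcal/mol. The step shows a reaction energy in electronic energy between the minima at the two ends of the path at B3LYP-D3(BJ)/def2-SVP in the gas phase that comes to -74.3 kcal/mol. The separate molecules give a reaction energy in electronic energy between the separate, relaxed molecules of the two sides at ωB97M-V/def2-TZVP//B3LYP-D3(BJ)/def2-SVP in the gas phase that comes to -88.0 kcal/mol. The blind forecast of -68.0 kcal/mol for the reaction energy in electronic energy between the separate, relaxed molecules of the two sides at ωB97M-V/def2-TZVP//B3LYP-D3(BJ)/def2-SVP in the gas phase came out 20.0 kcal/mol too high.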